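The reactant `C/[N:6]=[C:7]1\[O:8][CH2:3][O:5][CH2:4]1` is a ring of five atoms: C7, O8, C3, O5 and C4. C7 carries an exocyclic double bond to N6, and N6 bears a methyl group. C3 is a methylene group held between the two ring oxygens O8 and O5, and C4 is a methylene group joined to O5 on one side and to C7 on the other. The products are `[C-:7]#[N+:6]C` and two molecules of `C=O`. To reach them, three ring bonds must go: C7-O8 breaks, O5-C3 breaks, and C7-C4 breaks. The two ring bonds that remain, C3-O8 and C4-O5, each become the double bond of a carbonyl fragment, and N6-C7 becomes the triple bond of the third fragment. The reacting atoms are those of the five-membered ring itself.

From the structures alone, the forecaster reasoned that the link between C7 and the ring oxygen O8 should loosen at the outset, since stretching it would leave a cationic carbon-nitrogen unit and a growing negative charge on O8. The forecaster thought that both ends of this charge separation would be tolerably supported, the nitrogen by its methyl group and the oxygen by the neighbouring C3. The carbon-carbon bond at C7 was expected to hold out longest, because the forecaster judged that it would profit from cleavage only once the triple bond was almost complete. The forecaster pictured a ring opening and then a collapse that builds the multiple bonds, and it reasoned that this would amount to two stages. The forecaster argued that three single bonds should be largely given up before the new multiple bonds could repay them, so that the transition state would be late. On the same reasoning the barrier was expected to be that of a thermal fragmentation of a saturated heterocycle.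

Following the path requires two conventions. On the energies, the level is B3LYP-D3(BJ)/def2-SVP in the gas phase and the energies are given in electronic energy, unless something else is named; a barrier is counted from the minimum at the reactant end of the path. On the bonds, the bond orders are of Wiberg's kind, in the IAO basis.

The three breaking bonds are the thing to look at where the changes set in: 1% into the stretch of the path in which the bonds change, the electronic energy at B3LYP-D3(BJ)/def2-SVP in the gas phase stands at 13.6 kcal/mol above the minimum at the reactant end of the path; C7-C4 is 1.51 Å long (bond order 0.98), O5-C3 is 1.43 Å long (0.95), C7-O8 is 1.53 Å long (0.87). What to watch next is each of the three ring bonds on its own. For the imidate link, C7-O8 is half changed at 19% of the stretch of the path in which the bonds change. For the acetal link, O5-C3 is half changed at 35% of that stretch. For the carbon-carbon link, C7-C4 is half changed at 77% of that stretch. On the sequence: the blind forecast that C7-O8 would change before C7-C4 along the path holds: along the path C7-O8 changes before C7-C4. As for the remaining pair, along the path O5-C3 changes before C7-C4.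

Where does the top of the path lie among these events? The calculation finds that the transition state comes at 49% of the stretch of the path in which the bonds change. On its position: the blind forecast that the transition state would be late does not hold: judged by how far the bond changes have come, the transition state is central. On the shape of the path: the forecast that the path would run in two stages does not hold: the path runs in one stage.

How high is the top? The calculation gives a barrier of 62.7 kcal/mol in electronic energy above the minimum at the reactant end of the path at B3LYP-D3(BJ)/def2-SVP in the gas phase. A second treatment on the same geometries gives a barrier of 65.4 kcal/mol in electronic energy above the minimum at the reactant end of the path at ωB97M-V/def2-TZVP//B3LYP-D3(BJ)/def2-SVP in the gas phase. On the height: the blind forecast of 42.0 kcal/mol for the barrier in electronic energy above the minimum at the reactant end of the path at B3LYP-D3(BJ)/def2-SVP in the gas phase came out 20.7 kcal/mol too low.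

The three fragments remain to be inspected at the product end of the stretch: 100% into the stretch of the path in which the bonds change, the electronic energy at B3LYP-D3(BJ)/def2-SVP in the gas phase stands at 48.8 kcal/mol above the minimum at the reactant end of the path; C7-C4 is 2.36 Å long (bond order 0.15), O5-C3 is 2.41 Å long (0.08), C7-O8 is 3.23 Å long (0.00).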